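`F/[CH:1]=[CH:9]/[CH:3]=[CH2:6].O=C1NC(=O)[CH:2]=[CH:7]1`

Two new bonds have to be made in this step, C6-C7 and C1-C2, and the drawing shows the whole job: `F/[CH:1]=[CH:9]/[CH:3]=[CH2:6].O=C1NC(=O)[CH:2]=[CH:7]1>>O=C1NC(=O)[C@@H:2]2[C@H:1](F)[CH:9]=[CH:3][CH2:6][C@H:7]12`. Nothing is cut outright. C9-C1 drops to a single bond, C6-C3 drops to a single bond and C7-C2 drops to a single bond, and C3-C9 rises to a double bond. The step drawn here, read from left to right, is a Diels-Alder reaction.

C1 carries the fluorine, and C6 is the methylene end of the four-carbon chain. C7 and C2 sit in the five-membered ring with the nitrogen and the two carbonyl groups. C6-C7 and C1-C2 close a new ring of six atoms: C1, C9, C3, C6, C7 and C2. The transition state in the calculation is endo.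

Anyone planning this reaction wants one number for that saddle point and gets several. How high is the barrier? High counted from what? And how far does the figure move when the same structures are priced by another method?

For the numbers that come next, energies are given in electronic energy at ωB97M-V/def2-TZVP//B3LYP-D3(BJ)/def2-SVP in the gas phase and a barrier is counted from the separated molecules, unless something else is named. For this pair of molecules the calculation gives a 13.4 kcal/mol barrier in electronic energy above the separated molecules at ωB97M-V/def2-TZVP//B3LYP-D3(BJ)/def2-SVP in the gas phase.

The two partners also form a complex, and that minimum is a starting point of its own. Counted this way, the same saddle point carries a 14.5 kcal/mol barrier in electronic energy above the complex of the two partners at ωB97M-V/def2-TZVP//B3LYP-D3(BJ)/def2-SVP in the gas phase. How far apart do the two zeros lie with the method that built the structures? Counted from the complex of the two partners the barrier in electronic energy at B3LYP-D3(BJ)/def2-SVP in the gas phase is 3.4 kcal/mol higher than counted from the separated molecules. Keep basis-set superposition in mind: with a double-zeta basis, partners that sit close use each other's basis functions, so the complex and the saddle point both come out a few kcal/mol too low relative to the separated molecules.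

Now to the method used for the energy. Keeping the structures of the saddle point and of the minima on both sides as B3LYP-D3(BJ)/def2-SVP gave them, the barrier in electronic energy above the separated molecules in the gas phase is 6.7 kcal/mol at B3LYP-D3(BJ)/def2-SVP, 10.9 kcal/mol at B3LYP-D3(BJ)/def2-TZVP, 4.8 kcal/mol at PBE0-D3(BJ)/def2-SVP, 13.4 kcal/mol at ωB97X-D/6-311+G(d,p) and 13.4 kcal/mol at ωB97M-V/def2-TZVP. A spread like this is worth reading one method at a time. Taken singly, set against B3LYP-D3(BJ)/def2-SVP, B3LYP-D3(BJ)/def2-TZVP//B3LYP-D3(BJ)/def2-SVP raises the barrier, counted from the separated molecules, by 4.2 kcal/mol; both barriers are in electronic energy in the gas phase. Next, set against B3LYP-D3(BJ)/def2-SVP, PBE0-D3(BJ)/def2-SVP//B3LYP-D3(BJ)/def2-SVP lowers the barrier, counted from the separated molecules, by 1.9 kcal/mol; both barriers are in electronic energy in the gas phase. Then, set against B3LYP-D3(BJ)/def2-SVP, ωB97X-D/6-311+G(d,p)//B3LYP-D3(BJ)/def2-SVP raises the barrier, counted from the separated molecules, by 6.7 kcal/mol; both barriers are in electronic energy in the gas phase.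

That leaves the product end of the step, with the new ring closed. The step ends with a -45.9 kcal/mol reaction energy in electronic energy between the minima at the two ends of the path at ωB97M-V/def2-TZVP//B3LYP-D3(BJ)/def2-SVP in the gas phase. The same two ends give a -42.7 kcal/mol reaction energy in electronic energy between the minima at the two ends of the path at B3LYP-D3(BJ)/def2-SVP in the gas phase.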